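What do the two sides of `CC(C)(C)[C@H:3]([CH3:6])[N+:9](C)(C)[O-:5]>>CC(C)(C)[CH:3]=[CH2:6].C[N:9](C)[OH:5]` hold, and which bonds between the named atoms differ from one side to the other?

As drawn, from left to right, this step is a Cope elimination.

The left side holds one molecule, the amine oxide `[CH3:6][C@@H:3](C(C)(C)C)[N+:9](C)(C)[O-:5]`. Its C3 carries a tert-butyl group, one hydrogen, the methyl carbon C6 and the nitrogen N9, and it is a stereocentre as drawn. C6 carries three hydrogens, and H6 is one of them. N9 carries two methyl groups besides C3 and O5, and it has a formal positive charge. O5 is bound to N9 alone and has a formal negative charge, and the molecule as a whole is neutral.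

The right side holds two neutral molecules. `[CH2:6]=[CH:3]C(C)(C)C` is an alkene: C3 bears the tert-butyl group and one hydrogen, and C6 is a methylene end. `C[N:9](C)[OH:5]` is a hydroxylamine in which N9 bears two methyl groups and O5, and O5 bears the former H6; neither N9 nor O5 has a formal charge here.

H6-O5 is the new bond, and H6 passes from C6 to O5. H6-C6 breaks. C3-N9 breaks, and this parts the two product molecules. C6-C3 rises to a double bond.

By reaction energy is meant the difference between the separate, relaxed molecules of the two sides; the geometries come from B3LYP-D3(BJ)/def2-SVP and stay the same at both levels; the comparison is of electronic energies in the gas phase.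

From B3LYP/def2-SVP to B3LYP-D3(BJ)/def2-SVP this step's reaction energy goes from -8.5 kcal/mol to 1.2 kcal/mol: a shift of +9.7 kcal/mol; so the reaction energy changes sign with the level.

Over 61 counted steps of this class, the shift has a median of +8.2 kcal/mol, eight of ten from +6.5 kcal/mol to +10.3 kcal/mol; among those counted, this step lies inside that span.

On a further step of the class, its reaction energy at B3LYP/def2-SVP plus 8.2 kcal/mol stands for the one at B3LYP-D3(BJ)/def2-SVP, with a margin of 2.1 kcal/mol, that span's farthest reach from its median; that margin is on the change of level alone.

Worked on this step, -8.5 kcal/mol plus 8.2 kcal/mol makes -0.3 kcal/mol; at B3LYP-D3(BJ)/def2-SVP the calculation gives 1.2 kcal/mol; the difference, 1.5 kcal/mol, is inside the margin.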